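Start with the groups. In `CC(C)[C:2](C)=[C:8]=O`, C2 is the end carbon of the cumulated double bonds, and it carries two groups, a methyl and an isopropyl. C8 is the central carbon: it has a double bond to C2, a double bond to an unlabelled oxygen, and no further substituent. This molecule is a ketene, isopropyl methyl ketene. In `CC[CH:1]=[O:7]`, which is propanal, C1 is the aldehyde carbon. It carries one hydrogen and an ethyl group, and its double bond goes to O7, which has no other neighbour.

The whole change, labels kept: `CC(C)[C:2](C)=[C:8]=O.CC[CH:1]=[O:7]>>CC[C@@H:1]1[C@:2](C)(C(C)C)[C:8](=O)[O:7]1`. Two bonds form, C2-C1 and C8-O7, and in the same step C2-C8 drops to a single bond and C1-O7 drops to a single bond.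

The product is a cyclic ester with a four-membered ring. With labels it is `CC[C@@H:1]1[C@:2](C)(C(C)C)[C:8](=O)[O:7]1`, and the ring runs C1, C2, C8, O7 and back to C1. C2 is now a quaternary ring carbon: it still bears the methyl and the isopropyl, and its two ring neighbours are C1 and C8. C1 still bears its hydrogen and the ethyl group, and its ring neighbours are C2 and O7. C8 is the ester carbonyl carbon, and the unlabelled oxygen of the ketene stays on it as the carbonyl oxygen outside the ring. O7, once the aldehyde oxygen, is the ring oxygen of the ester. The ethyl group on C1 and the two groups on C2 stand on adjacent ring atoms, and both C1 and C2 are stereocentres in the drawn product.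

As drawn, this reaction is a [2+2] cycloaddition of a ketene with a carbonyl compound to a beta-lactone; a card of that class is counted over 32 such reactions that we have computed ourselves, each with a path that joins its two ends; all of them pair a disubstituted ketene with an aliphatic aldehyde, and vary in the second group, beside methyl, on the ketene's end carbon and in the group on the aldehyde's carbonyl carbon. At ωB97M-V/def2-TZVP//B3LYP-D3(BJ)/def2-SVP in the gas phase, all energies are electronic; a barrier counts from the separated molecules. From 16.3 kcal/mol to 26.7 kcal/mol run the middle eight tenths of the card's barriers; the median of all is 22.8 kcal/mol. As an estimate for a member left out, the median of the others has a mean absolute error of 3.5 kcal/mol; for 25% of the members it lies within two kcal/mol. Made without this reaction, the estimate is 22.8 kcal/mol. Calculated, the barrier is 27.6 kcal/mol. This barrier lies over the upper end of the span in which eight of ten of the card's barriers lie. At 4.8 kcal/mol too low, the estimate's miss is larger than the card's mean error of 3.5 kcal/mol. At the saddle point, for C2-C1 the card's middle eight tenths run from 2.13 Å to 2.56 Å, the card's estimate is 2.35 Å, the calculated length 2.51 Å; for C8-O7 the card's middle eight tenths run from 1.66 Å to 2.14 Å, the card's estimate is 1.85 Å, the calculated length 1.72 Å. By how far its bonds have changed, this is an early transition state.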